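`CC(C)[n:5]1[n:8][c:7](-c2ccccc2)[o:6][c:3]1=O`

Note to self, start with the groups. In the reactant an isopropyl group sits on N5, a phenyl group sits on C7, and C3 carries an exocyclic carbonyl oxygen. The isopropyl carbon bonded to N5 bears one hydrogen and two methyl groups. The step as drawn: `CC(C)[n:5]1[n:8][c:7](-c2ccccc2)[o:6][c:3]1=O>>CC(C)[N-:5][N+:8]#[C:7]c1ccccc1.O=[C:3]=[O:6]`. The step drawn here, read from left to right, is a loss of carbon dioxide from a 1,3,4-oxadiazol-2(3H)-one to a nitrile imine. The ring of the reactant has five atoms, in the order N5, N8, C7, O6, C3, and closes back on N5. The two nitrogens are neighbours, O6 stands between C7 and C3, and the ring neighbours of C3 are N5 and O6. N8 bears no substituent and no hydrogen. The reactant has no formal charges. Two bonds break, C7-O6 and N5-C3, and no bond between new partners forms. C3-O6 rises to a double bond. C3 ends up between O6 and the old carbonyl oxygen, double-bonded to each, with no other neighbour: that is `O=C=O`. C7-N8 rises to a triple bond. The other product, `CC(C)[N-:5][N+:8]#[C:7]c1ccccc1`, is an open chain in which N5 has two neighbours, N8 and the isopropyl carbon, and C7 has two, N8 and a phenyl carbon. N5 carries a formal negative charge, N8 a formal positive charge, and the chain has no net charge.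

All barriers rest on electronic energies from B3LYP-D3(BJ)/def2-SVP; a barrier is counted from the reactant at its lowest located minimum; every structure stays as optimised in the gas phase; a solvent model changes the energy alone. This step's barrier stands at 54.3 kcal/mol in the gas phase and at 52.1 kcal/mol in a conductor-like polarizable continuum model of toluene, a shift of -2.2 kcal/mol with the change of medium. Across the 111 steps counted in this class, the barrier shifts by a median of -2.1 kcal/mol, in eight of ten steps by -2.8 kcal/mol to -1.4 kcal/mol; this step, itself counted, lies within that span. As for a further step of this class, to get the barrier in the conductor-like model of toluene, take 2.1 kcal/mol off the one in the gas phase; the margin that goes with the estimate is 0.7 kcal/mol (so far does the span reach from its median); the margin is on the shift alone, not on how true the continuum model is. With this step's own numbers the rule reads 54.3 kcal/mol less 2.1 kcal/mol, or 52.2 kcal/mol; the barrier computed in the conductor-like model of toluene is 52.1 kcal/mol; the two lie 0.1 kcal/mol apart, inside the margin; had nothing been taken off, 2.2 kcal/mol would lie between the two.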